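I look at the step as drawn: `CCC(=O)/[CH:1]=[CH:7]/[CH2:4][Se@:8](C)=[O:5]>>CCC(=O)[C@@H:1]([CH:7]=[CH2:4])[O:5][Se:8]C`. C1 carries a ketone carbonyl, and that carbonyl carries an ethyl group. C1 is double-bonded to C7. C7 is joined to the methylene carbon C4. C4 is bonded to the selenium atom Se8. Se8 carries a methyl group and the oxygen O5, drawn with a double bond.

Now the right side. O5 sits on C1 and still holds Se8. Se8 keeps its methyl group. C4 has become a methylene end, double-bonded to C7.

I name the changes one by one. C1-O5 forms. C4-Se8 breaks. C7-C4 rises to a double bond. C1-C7 drops to a single bond. Se8-O5 drops to a single bond.

The step drawn here, read from left to right, is a [2,3]-sigmatropic rearrangement of an allylic sulfoxide or selenoxide (the Mislow-Evans type).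

At the saddle point the reacting atoms form a ring of five atoms: C1, C7, C4, Se8 and O5. That saddle point and the minima on both sides were optimised at B3LYP-D3(BJ)/def2-SVP in the gas phase. Every other level I use is a single point on those same structures.

I have three questions. What does each change of level do to the barrier of this step? How high is the barrier at each level? What is the reaction energy at each level?

Unless something else is named, an energy here is an electronic energy at B3LYP-D3(BJ)/def2-SVP in the gas phase, and a barrier is counted from the reactant at its lowest located minimum.

I take the shifts one at a time, and I start with the other basis set. Going from B3LYP-D3(BJ)/def2-SVP to B3LYP/6-31G(d)//B3LYP-D3(BJ)/def2-SVP, in electronic energy in the gas phase, raises the barrier, counted from the reactant at its lowest located minimum, by 1.5 kcal/mol (this shift includes the effect of dropping the dispersion correction). Next I keep the basis set of the geometry's own level and change the functional. Going from B3LYP-D3(BJ)/def2-SVP to PBE0-D3(BJ)/def2-SVP//B3LYP-D3(BJ)/def2-SVP, in electronic energy in the gas phase, raises the barrier, counted from the reactant at its lowest located minimum, by 3.6 kcal/mol. One more functional remains on that basis set. Going from B3LYP-D3(BJ)/def2-SVP to ωB97X-D/def2-SVP//B3LYP-D3(BJ)/def2-SVP, in electronic energy in the gas phase, raises the barrier, counted from the reactant at its lowest located minimum, by 7.1 kcal/mol.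

Now the barriers themselves. I start from the geometry's own level and keep the same order. The barrier in electronic energy above the reactant at its lowest located minimum in the gas phase, always with the saddle point and the minima on both sides as optimised at B3LYP-D3(BJ)/def2-SVP, comes to 9.3 kcal/mol at B3LYP-D3(BJ)/def2-SVP, 10.8 kcal/mol at B3LYP/6-31G(d), 12.9 kcal/mol at PBE0-D3(BJ)/def2-SVP and 16.4 kcal/mol at ωB97X-D/def2-SVP.

I turn to the two ends of the path. For the geometry's own level I note a reaction energy of -12.2 kcal/mol in electronic energy between the separate, relaxed molecules of the two sides at B3LYP-D3(BJ)/def2-SVP in the gas phase. With the other basis set comes a reaction energy of -12.6 kcal/mol in electronic energy between the separate, relaxed molecules of the two sides at B3LYP/6-31G(d)//B3LYP-D3(BJ)/def2-SVP in the gas phase. Then comes a reaction energy of -11.8 kcal/mol in electronic energy between the separate, relaxed molecules of the two sides at PBE0-D3(BJ)/def2-SVP//B3LYP-D3(BJ)/def2-SVP in the gas phase. I close with a reaction energy of -14.5 kcal/mol in electronic energy between the separate, relaxed molecules of the two sides at ωB97X-D/def2-SVP//B3LYP-D3(BJ)/def2-SVP in the gas phase.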